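The bonds to be made and broken are named by the atom labels of the reaction as drawn: `CO[B:6](OC)[CH2:1][C:4]#[CH:2].FC[CH:5]=[O:8]>>CO[B:6](OC)[O:8][C@@H:5](CF)[CH:2]=[C:4]=[CH2:1]`. As drawn, from left to right, this step is a propargylboration of an aldehyde, in which the far end of the triple bond takes the carbonyl carbon over a ring of six. The left side holds two molecules. One is dimethyl propargylboronate, `[CH:2]#[C:4][CH2:1][B:6](OC)OC`, in which the methylene carbon C1 links boron B6 to the alkyne carbon C4, and C2 is the terminal alkyne carbon with its one hydrogen. B6 carries two methoxy groups. The other is fluoroacetaldehyde, `[O:8]=[CH:5]CF`, with O8 as the carbonyl oxygen and C5 as the carbonyl carbon, which carries a fluoromethyl group. The right side holds one molecule, `[CH2:1]=[C:4]=[CH:2][C@H:5](CF)[O:8][B:6](OC)OC`, a dimethyl borate ester of an allenyl alcohol. Two bonds form: C2-C5 joins the terminal alkyne carbon to the carbonyl carbon, and B6-O8 joins boron to the carbonyl oxygen. One bond breaks: C1-B6, which leaves C1 as the methylene end of an allene. C4-C1 rises to a double bond, C2-C4 drops to a double bond, and O8-C5 drops to a single bond. C4 is the central allene carbon, with a double bond on each side. B6 is bonded to three oxygen atoms in the product. C5 is a stereocentre there, drawn as one enantiomer. The level is B3LYP-D3(BJ)/def2-SVP in the gas phase, for geometries and harmonic frequencies too; throughout this class two molecules become one; the two reaction energies told here are taken between the separate, relaxed molecules of the two sides, as the product side's energy less the reactant side's. For this step the calculation gives a reaction energy of -51.7 kcal/mol in electronic energy and of -48.1 kcal/mol with zero-point energy: its correction is +3.6 kcal/mol. Joining two molecules into one turns part of their free motion into vibrations; each vibration holds zero-point energy even at absolute zero, and the product side carries more of that energy. Over 22,029 computed steps of every class in which two molecules become one (up to 28 non-hydrogen atoms), the median correction is +4.5 kcal/mol, four in five from +3.4 kcal/mol to +5.6 kcal/mol; for a step whose class is not counted, that gives: electronic reaction energy plus 4.5 kcal/mol, margin 1.1 kcal/mol. That margin comes from the classes counted, most of them cycloadditions, and holds less often outside them. In this one class 34 steps are counted: median correction +3.6 kcal/mol, four fifths of them between +3.1 kcal/mol and +4.2 kcal/mol; the step told here stands inside that range. The reaction energy with zero-point energy of a further step of this class is estimated by its electronic reaction energy plus 3.6 kcal/mol, the margin being 0.6 kcal/mol (how far that range reaches from its median); what the margin covers is the correction's spread, not the error of a reaction energy. For this step the count of molecules alone leads to -47.2 kcal/mol, the calculation to -48.1 kcal/mol: a gap of 0.9 kcal/mol, inside the count's margin of 1.1 kcal/mol. With the class's median, -51.7 kcal/mol plus 3.6 kcal/mol, the estimate for this step, -48.1 kcal/mol, meets the computed value to the tenth; the nearer estimate is the class's.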